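`N#Cc1ccc([N:9]=[N+:4]=[N-:2])cc1.O=[N+]([O-])[C:8]1=[CH:1]CCC1`

Five atoms make up the ring in which the bonds change: N9, N4 and N2 of the azide, C1 and C8 of the alkene. Nothing here is taken on trust, and the drawing opens the case: `N#Cc1ccc([N:9]=[N+:4]=[N-:2])cc1.O=[N+]([O-])[C:8]1=[CH:1]CCC1>>N#Cc1ccc([N:9]2[N:4]=[N:2][C@@H:1]3CCC[C@:8]23[N+](=O)[O-])cc1`

The step drawn here, read from left to right, is a 1,3-dipolar cycloaddition of an azide to an alkene.

Check the left side atom by atom. In the azide, N9 carries a benzene ring with a cyano group, and N9 is joined to N4 by a double bond. N4 bears the positive formal charge and is joined in turn to N2, the end of the chain, which bears the negative one. The second molecule holds a ring of five carbon atoms. In that ring C8 carries the nitro group, C1 carries a hydrogen, and a double bond joins the two.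

Now the right side. Two bonds form, N9-C8 and N2-C1. N9, the nitrogen with the benzene ring, goes to the carbon with the nitro group, and N2 goes to the carbon with the hydrogen. C8-C1 drops to a single bond, and so does N9-N4. N4-N2 is drawn double on both sides of the arrow, and the formal charges on N4 and N2 are gone from the right side. The new ring shares C8-C1 with the carbon ring, the nitro group stays on C8, and C1 keeps its hydrogen.

Those are the drawn facts; the rest must come from the calculation. Two conventions need stating before any number is trusted. Unless the sentence names something else, read every energy as electronic energy at B3LYP-D3(BJ)/def2-SVP in the gas phase and every barrier as measured from the complex of the two partners. In the same way, bond orders are Wiberg bond orders in the IAO basis and charges are IAO charges. The path runs in one stage.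

How far apart do N9 and C8, and N2 and C1, stand at a point on the climb? Once 24% of the stretch of the path in which the bonds change lies behind, the electronic energy at B3LYP-D3(BJ)/def2-SVP in the gas phase has come to 14.9 kcal/mol above the complex of the two partners; N9-C8 measures 2.35 Å (bond order 0.13), N2-C1 measures 2.25 Å (0.19).

Where does the transition state lie? The transition state lies at 42% of the stretch of the path in which the bonds change. How high does it stand? The calculation gives a barrier of 17.9 kcal/mol at B3LYP-D3(BJ)/def2-SVP in the gas phase, in electronic energy, above the complex of the two partners. Beside it stands a barrier of 22.6 kcal/mol at ωB97M-V/def2-TZVP//B3LYP-D3(BJ)/def2-SVP in the gas phase, in electronic energy, above the complex of the two partners.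

How far have the two forming bonds come at that saddle point? At the transition state the two forming bonds stand, on average, at 35% of their change in bond order; under 40% counts as early and over 60% as late, so it is early; the per cent of the stretch measures something else, the place on the way.

What stands at N9-C8 and N2-C1 on the other side of the saddle point? Once 96% of the stretch of the path in which the bonds change lies behind, the electronic energy at B3LYP-D3(BJ)/def2-SVP in the gas phase has come to 12.1 kcal/mol below the complex of the two partners; N9-C8 measures 1.61 Å (bond order 0.87), N2-C1 measures 1.50 Å (0.96).

The point at 96% of that stretch is not the path's end: its energy stands 10.2 kcal/mol above the minimum at the product end of the path. The computed step has a -22.3 kcal/mol reaction energy at B3LYP-D3(BJ)/def2-SVP in the gas phase, in electronic energy, between the minima at the two ends of the path.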